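`CC(C)(C)O[C@H:6]1[CH:2]=[CH:4][CH2:7]1>>CC(C)(C)O/[CH:6]=[CH:2]/[CH:4]=[CH2:7]`

`Fc1cccc([C@@H:6]2[CH:2]=[CH:4][CH2:7]2)c1>>Fc1cccc(/[CH:6]=[CH:2]/[CH:4]=[CH2:7])c1`

Read from left to right, both reactions drawn here are of one class: each is an electrocyclic ring opening of a cyclobutene.

Same core in both: a cyclobutene ring bearing one group. Going round the ring, the atoms are C6, C2, C4 and C7. C2-C4 is the drawn double bond, C7 is a plain methylene, and C6 carries one hydrogen plus the group. The bond changes are identical for both reactions. C6-C7, the single bond opposite C2-C4, breaks, and the ring opens. C2-C4 drops to a single bond, and C6-C2 and C4-C7 each rise to a double bond.

The one thing changed is the group on C6. In the tert-butoxy member, an oxygen links C6 to a tert-butyl group. In the 3-fluorophenyl member, C6 is bonded directly to a carbon of a benzene ring, with the fluorine meta to that attachment point. In both members the group sits right on a reacting atom, an end of the bond that breaks. The products are open-chain dienes with the carbons in the order C6, C2, C4, C7. C7 is the terminal methylene, C6 is the end bearing the group, and the group stands trans to C4 across C6-C2 as drawn.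

No lower barrier is named where the two lie within 1.0 kcal/mol; a barrier means, for both members, the height above the reactant at its lowest located minimum; both media use one set of geometries, optimised in the gas phase; all barriers here are electronic energies from one level, B3LYP-D3(BJ)/def2-SVP.

For the tert-butoxy member the barrier in the gas phase is 23.4 kcal/mol, for the 3-fluorophenyl member it is 27.6 kcal/mol: the tert-butoxy member has the lower barrier, by 4.2 kcal/mol.

The tert-butoxy member comes to a barrier of 23.2 kcal/mol in a conductor-like polarizable continuum model of acetonitrile, the 3-fluorophenyl member to one of 27.5 kcal/mol, a gap of 4.3 kcal/mol with the tert-butoxy member as the lower.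

The tert-butoxy member's barrier moves by -0.2 kcal/mol from the gas phase to the conductor-like model of acetonitrile, the 3-fluorophenyl member's by -0.1 kcal/mol; the 3-fluorophenyl member's barrier less the tert-butoxy member's makes a gap of +4.2 kcal/mol before the change and of +4.3 kcal/mol after, a move of 0.1 kcal/mol.

Taking the counted pairs of the class together, 177 pairs of 120 reactions, by size, the median move is 0.2 kcal/mol for a barrier and 0.2 kcal/mol for a gap, and eight gaps of ten move by 0.4 kcal/mol or less; among the 110 pairs with a called gap in the gas phase the order is the same in the conductor-like model of acetonitrile for 108, the other way round for none and too close to call for 2; the count takes in this pair too.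

Where a further pair of the class comes in, take the gap in the gas phase as the estimate of the gap in the conductor-like model of acetonitrile, usually to within 0.4 kcal/mol; the barriers themselves move no further in this class: 0.2 kcal/mol in the median against 0.2 kcal/mol; these numbers leave aside how near the continuum model comes to the truth.

The gap of this pair moves by 0.1 kcal/mol, which lies within the 0.4 kcal/mol that covers eight cases of ten; and the order stands: the lower barrier is the tert-butoxy member's in the gas phase and in the conductor-like model of acetonitrile.

How often such an estimate holds was counted on some computed cases of the class; for further cases it may hold less often.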